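Let us take the drawing slowly: `[CH2:7]=[O+:4][O-:2].CC(C)O[CH:3]=[CH2:6]>>CC(C)O[C@@H:3]1[CH2:7][O:4][O:2][CH2:6]1`. On the right-hand partner the alkene carbons are C3 and C6. C3 carries the isopropoxy group through its oxygen, along with one hydrogen, and C6 is a methylene end with two hydrogens. The central carbon of the isopropoxy group carries two methyl groups and is separated from C3 by the oxygen. The left-hand partner is a chain of three atoms: C7 is a methylene end, double-bonded to O4, and O4, with the formal positive charge, is joined to O2, with the formal negative charge. So each partner offers two different ends.

The step drawn here, read from left to right, is a 1,3-dipolar cycloaddition of a carbonyl oxide to an alkene.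

Now the bonds. Two bonds form, C7-C3 and O2-C6: the methylene end of the left-hand partner goes onto the carbon that bears the isopropoxy group, and the terminal oxygen goes onto the methylene end of the alkene. C7-O4 drops to a single bond, and C3-C6 drops to a single bond. O4 stays between C7 and O2 and takes on no new neighbour. The drawn product, `CC(C)O[CH:3]1[CH2:7][O:4][O:2][CH2:6]1`, has a five-membered ring. Its atoms run C3, C7, O4, O2, C6 and back to C3. In that drawing C3 is bonded to C6, C7, its oxygen and one hydrogen, and C6 is bonded to C3, O2 and two hydrogens.

Two conventions go on the board now. Energies are given in electronic energy at B3LYP-D3(BJ)/def2-SVP in the gas phase, unless something else is named, and a barrier is counted from the complex of the two partners. Also, by bond order is meant the Wiberg bond order in the IAO basis.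

The transition state has the exo shape, with the isopropoxy group as the reference group. Where does the transition state lie? In the calculation, the transition state lies at 36% of the stretch of the path in which the bonds change.

How high is the climb to that transition state? The calculation finds a barrier of 4.3 kcal/mol in electronic energy above the complex of the two partners at B3LYP-D3(BJ)/def2-SVP in the gas phase. Right beside it stands a barrier of 6.4 kcal/mol in electronic energy above the complex of the two partners at ωB97M-V/def2-TZVP//B3LYP-D3(BJ)/def2-SVP in the gas phase.

How far have the two forming bonds moved at the transition state? As computed, the two forming bonds have made 26% of their change in bond order at the transition state, on average: by that measure (under 40% early, over 60% late) it is early; where it lies on the way, in per cent of the stretch, is another measure. Along the path the bonds change in one stage.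

Take C7 and C3, and with them O2 and C6: 51% into the stretch of the path in which the bonds change, the electronic energy at B3LYP-D3(BJ)/def2-SVP in the gas phase stands at 1.9 kcal/mol above the complex of the two partners; C7-C3 is 2.13 Å long (bond order 0.47), O2-C6 is 2.10 Å long (0.44). Stay with the same four atoms: 96% into that stretch the energy stands at -41.3 kcal/mol; C7-C3 is 1.66 Å long (bond order 0.91), O2-C6 is 1.59 Å long (0.89).

At 96% of that stretch the path is not yet at its end: the energy there lies 10.9 kcal/mol above the minimum at the product end of the path. The step has a reaction energy in electronic energy between the minima at the two ends of the path at B3LYP-D3(BJ)/def2-SVP in the gas phase that comes to -52.2 kcal/mol.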